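Which bonds have to change in `CC[N:6]([C:7](C)=[O:1])[Si:9](C)(C)C>>CC/[N:6]=[C:7](\C)[O:1][Si:9](C)(C)C`? Si9-O1 forms and Si9-N6 breaks. The trimethylsilyl group, drawn on N6 on the left, stands on O1 on the right. Both of these atoms are attached to C7, which carries a methyl group on each side of the arrow; N6 keeps its ethyl group as well. The drawing also asks for a change around C7: N6-C7 rises to a double bond, and C7-O1 drops to a single bond. The step drawn here, read from left to right, is a 1,3-shift of a silyl group from nitrogen to oxygen.

Drawing the two ends settles nothing about the path between them. What has to be known is how high the saddle point lies, and from what that height is counted. Is the barrier one number, or does it alter with the method used for the energy? And how far apart do the two ends lie?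

Energies are given in electronic energy at ωB97M-V/def2-TZVP//B3LYP-D3(BJ)/def2-SVP in the gas phase, unless something else is named, and a barrier is counted from the reactant at its lowest located minimum. On that footing, this step has a barrier of 15.7 kcal/mol in electronic energy above the reactant at its lowest located minimum at ωB97M-V/def2-TZVP//B3LYP-D3(BJ)/def2-SVP in the gas phase.

A sceptic does not stop at one figure. What becomes of it when the structures stay untouched and only the method for the energy is exchanged? Keeping the structures of the saddle point and of the minima on both sides as B3LYP-D3(BJ)/def2-SVP gave them, the barrier in electronic energy above the reactant at its lowest located minimum in the gas phase is 17.9 kcal/mol at B3LYP-D3(BJ)/def2-SVP, 16.7 kcal/mol at B3LYP-D3(BJ)/6-31G(d), 19.1 kcal/mol at ωB97X-D/6-311+G(d,p), 18.0 kcal/mol at ωB97X-D/def2-SVP and 15.7 kcal/mol at ωB97M-V/def2-TZVP.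

Each of these figures needs a reference, and the obvious one is the level that supplied the geometries. How large is each departure from that reference? For a start, in electronic energy in the gas phase, the change from B3LYP-D3(BJ)/def2-SVP to B3LYP-D3(BJ)/6-31G(d)//B3LYP-D3(BJ)/def2-SVP lowers the barrier, counted from the reactant at its lowest located minimum, by 1.2 kcal/mol. Next, in electronic energy in the gas phase, the change from B3LYP-D3(BJ)/def2-SVP to ωB97X-D/6-311+G(d,p)//B3LYP-D3(BJ)/def2-SVP raises the barrier, counted from the reactant at its lowest located minimum, by 1.2 kcal/mol. Then, in electronic energy in the gas phase, the change from B3LYP-D3(BJ)/def2-SVP to ωB97X-D/def2-SVP//B3LYP-D3(BJ)/def2-SVP moves the barrier, counted from the reactant at its lowest located minimum, by 0.1 kcal/mol, which counts as about the same.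

That leaves the last question: where does the path lead, once the saddle point is passed?

The step has a reaction energy in electronic energy between the minima at the two ends of the path at B3LYP-D3(BJ)/def2-SVP in the gas phase that comes to 4.4 kcal/mol.

It also has a reaction energy in electronic energy between the minima at the two ends of the path at ωB97M-V/def2-TZVP//B3LYP-D3(BJ)/def2-SVP in the gas phase that comes to 2.8 kcal/mol.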